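Question: what barriers do the two hydrogen shifts open to the chlorinated triene `[CH3:3]\[CH:6]=[CH:9]/[CH:11]=[CH:4]\[C:8](Cl)=[CH:5]\Cl` have, and in what do their transition states differ?

Read along the chain, the molecule has a methyl group, C3, on C6. C6 is double-bonded to C9, C9 is joined by a single bond to C11, and C11 is double-bonded to C4. C4 is joined by a single bond to C8, which carries a chlorine atom and is double-bonded to C5. C5 carries the second chlorine atom and one hydrogen. The hydrogen that moves is H3, one of the three on the methyl group. No chlorine stands near C3: both halogens sit at the other end of the chain. The two carbons that can receive H3 also differ in what they carry. C4 bears no chlorine and is bonded to C8, which does, while C5 bears chlorine itself.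

One route is the one-five hydrogen shift to ZZ-triene, drawn as `Cl/C=C(Cl)/[CH:4]=[CH:11]\[CH:9]=[CH:6]/[CH3:3]>>Cl/C=C(\Cl)[CH2:4]/[CH:11]=[CH:9]\[CH:6]=[CH2:3]`. H3-C3 breaks and H3-C4 forms. C3-C6 and C9-C11 rise to a double bond, while C6-C9 and C11-C4 drop to a single bond. In the product, C4 is a methylene carbon joined by single bonds to C8 and C11, and the two chlorinated carbons keep their double bond.

The other route is the one-seven hydrogen shift to EZ-triene, drawn as `Cl[C:8](/[CH:4]=[CH:11]\[CH:9]=[CH:6]/[CH3:3])=[CH:5]\Cl>>Cl/[C:8](=[CH:4]/[CH:11]=[CH:9]\[CH:6]=[CH2:3])[CH2:5]Cl`. Here H3-C3 breaks and H3-C5 forms. C3-C6, C9-C11 and C4-C8 rise to a double bond, while C6-C9, C11-C4 and C8-C5 drop to a single bond. In this product, C5 is a chloromethyl carbon, and the three double bonds stand in one unbroken alternating row. The two lists share H3-C3, C3-C6, C9-C11, C6-C9 and C11-C4. C4-C8 and C8-C5 appear on the one-seven list alone.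

The forecaster thought that the longer shift would be the easier motion. It reasoned that this shift would spread its bond changes over more atoms. It argued that the one-five route would give up conjugation on the way to its skipped product. It reasoned that the one-seven transition state would gain from the conjugation it was building. The forecaster expected that the one-seven hydrogen shift to EZ-triene path would have the lower barrier. It guessed a size for the gap between the two barriers.

Barriers are counted from the reactant at its lowest located minimum; unless something else is named they are given in electronic energy, in the gas phase, at ωB97M-V/def2-TZVP//B3LYP-D3(BJ)/def2-SVP. The order of the two paths: the blind forecast that the one-seven hydrogen shift to EZ-triene path would have the lower barrier holds: the barrier in electronic energy above the reactant at its lowest located minimum at ωB97M-V/def2-TZVP//B3LYP-D3(BJ)/def2-SVP in the gas phase on the one-seven hydrogen shift to EZ-triene path, 28.7 kcal/mol, is lower than that on the one-five hydrogen shift to ZZ-triene path, 39.5 kcal/mol. The blind forecast of 10.0 kcal/mol for the gap by which the one-seven hydrogen shift to EZ-triene path would lie below the other, both barriers taken in electronic energy above the reactant at its lowest located minimum at ωB97M-V/def2-TZVP//B3LYP-D3(BJ)/def2-SVP in the gas phase, came out 0.8 kcal/mol too small, which counts as a hit.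

Next come the two transition states. By bond order is meant the Wiberg bond order in the IAO basis, by charge the IAO charge, at B3LYP-D3(BJ)/def2-SVP. For the transferred hydrogen, at the transition state of the one-five hydrogen shift to ZZ-triene path, H3-C3 and H3-C4 are about equally far along. This saddle point carries a charge of 0.14 e on H3 at the transition state of the one-five hydrogen shift to ZZ-triene path and a charge of -0.21 e on C4. The same questions go to the other route, where H3-C3 and H3-C5 are about equally far along at the transition state of the one-seven hydrogen shift to EZ-triene path. Its saddle point carries a charge of 0.17 e on H3 at the transition state of the one-seven hydrogen shift to EZ-triene path and a charge of -0.21 e on C5. As for position along the path, the transition state is central in both paths.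

Set side by side, the barrier in electronic energy above the reactant at its lowest located minimum at ωB97M-V/def2-TZVP//B3LYP-D3(BJ)/def2-SVP in the gas phase of the one-five hydrogen shift to ZZ-triene path lies 10.8 kcal/mol above that of the one-seven hydrogen shift to EZ-triene path. On the fork itself, the one-seven hydrogen shift to EZ-triene path is favoured over the one-five hydrogen shift to ZZ-triene path, of the paths computed.

What differs at the two saddle points? On the moving hydrogen, the charge on H3 at the transition state of the one-five hydrogen shift to ZZ-triene path, 0.14 e, is more negative than that at the transition state of the one-seven hydrogen shift to EZ-triene path, 0.17 e. For the other measures, the two paths are about the same in the mean share of their change in bond order that the two forming and breaking bonds have made, the charge on C3 and the synchronicity, all at the transition state. Turning to the products, the reaction energy in electronic energy between the separate, relaxed molecules of the two sides at ωB97M-V/def2-TZVP//B3LYP-D3(BJ)/def2-SVP in the gas phase on the one-five hydrogen shift to ZZ-triene path, 2.1 kcal/mol, is higher than that on the one-seven hydrogen shift to EZ-triene path, -1.1 kcal/mol. Finally, the barrier in electronic energy above the reactant at its lowest located minimum at B3LYP-D3(BJ)/def2-SVP in the gas phase on the one-seven hydrogen shift to EZ-triene path, 21.6 kcal/mol, is lower than that on the one-five hydrogen shift to ZZ-triene path, 37.2 kcal/mol.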